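Let us begin where the forecaster began, with the drawing on the board: `COC(=O)[c:2]1c(=O)o[cH:9][cH:3][cH:4]1.C/[CH:5]=[CH:6]/C>>COC(=O)[C@@:2]12C(=O)O[C@@H:9]([CH:3]=[CH:4]1)[C@H:6](C)[C@H:5]2C`. The forecaster pictured the lactone ring as a four-carbon unit with its ends at C2 and C9. To the forecaster the alkene carbons C5 and C6 were the two-carbon unit.

As drawn, from left to right, this step is a Diels-Alder reaction of a 2-pyrone with an alkene. Partner A is `COC(=O)[c:2]1[cH:4][cH:3][cH:9]oc1=O`, which bears C2, C3, C4 and C9, and partner B is `C/[CH:5]=[CH:6]/C`, which bears C5 and C6.

Let us read the drawing slowly. Two bonds form, C2-C5 and C9-C6. C4-C3 rises to a double bond, while C2-C4, C3-C9 and C5-C6 each drop to a single bond. C2 carries the ester group and is bonded to the ring carbonyl carbon. C9 is bonded to the ring oxygen. C5 and C6 each carry a methyl group.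

Now we follow the forecaster from those structures toward some numbers. The forecaster judged partner A to be electron-poor with its ester group and lactone. It judged partner B to be mildly electron-rich with its two alkyl groups. It reasoned, mistakenly, that conjugation with both carbonyl groups should make C2 the electrophilic end of the ring, when in fact it makes the far end, C9, the electrophilic one. The forecaster also wrongly judged C9 to be comparatively electron-rich next to the ring oxygen, whose π donation enriches C3 and C2 instead. From this mistaken picture one would expect C2-C5 to be the shorter of the two forming bonds at the transition state, and C9-C6 should be the longer one.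

The height of the barrier came next. The forecaster thought that an alkene with no activating polar group should add to the cost. It reasoned that substitution at both termini of both partners should add to it as well. It also expected the pyrone ring to give up some stabilisation. The forecaster concluded that bonds of the lengths it pictured and a partly developed C4-C3 double bond should mark a central transition state.

Now we turn to the calculation and go to the saddle point. Let us start at C2-C5, where the optimised structure has a C2-C5 distance of 2.35 Å at the transition state. The forecast of 2.20 Å for C2-C5 came out 0.15 Å too short, which counts as a hit. On the other side of the ring, the saddle point has a C9-C6 distance of 2.09 Å. The forecast of 2.40 Å for C9-C6 came out 0.31 Å too long. The guess that C2-C5 would be the shorter of the two forming bonds does not hold. For comparison, the product end of the path has a C2-C5 distance of 1.58 Å at the product end of the path and a C9-C6 distance of 1.55 Å.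

What do the frontier orbitals look like? Partner A has the HOMO of partner A at -6.9 eV at B3LYP-D3(BJ)/def2-SVP and the LUMO of partner A at -2.5 eV at B3LYP-D3(BJ)/def2-SVP. Partner B has the HOMO of partner B at -6.6 eV at B3LYP-D3(BJ)/def2-SVP and the LUMO of partner B at 0.7 eV at B3LYP-D3(BJ)/def2-SVP. Pairing them across the two molecules, the gap from the HOMO of partner A to the LUMO of partner B at B3LYP-D3(BJ)/def2-SVP, 7.6 eV, is larger than the gap from the HOMO of partner B to the LUMO of partner A at B3LYP-D3(BJ)/def2-SVP, 4.1 eV.

Now for the energies. Barriers are counted from the separated molecules; unless something else is named they are given in electronic energy, in the gas phase, at ωB97M-V/def2-TZVP//B3LYP-D3(BJ)/def2-SVP. For the step as a whole, the calculation arrives at a -32.0 kcal/mol reaction energy in electronic energy between the separate, relaxed molecules of the two sides at ωB97M-V/def2-TZVP//B3LYP-D3(BJ)/def2-SVP in the gas phase.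

How high is the climb, and what goes into it? Bending the first molecule costs 24.8 kcal/mol of electronic energy to distort partner A into its transition-state shape at B3LYP-D3(BJ)/def2-SVP in the gas phase. Bending the second costs 14.6 kcal/mol of electronic energy to distort partner B into its transition-state shape at B3LYP-D3(BJ)/def2-SVP in the gas phase. Against these two stands an electronic interaction energy of -24.7 kcal/mol between the two distorted partners at the transition state at B3LYP-D3(BJ)/def2-SVP in the gas phase. The 24.8 kcal/mol of electronic energy to distort partner A, the 14.6 kcal/mol of electronic energy to distort partner B and the electronic interaction energy of -24.7 kcal/mol between them add up to the barrier of 14.7 kcal/mol in electronic energy above the separated molecules at B3LYP-D3(BJ)/def2-SVP in the gas phase. The climb that we carry forward from here is an 18.7 kcal/mol barrier in electronic energy above the separated molecules at ωB97M-V/def2-TZVP//B3LYP-D3(BJ)/def2-SVP in the gas phase. The blind forecast of 27.0 kcal/mol for the barrier in electronic energy above the separated molecules at ωB97M-V/def2-TZVP//B3LYP-D3(BJ)/def2-SVP in the gas phase came out 8.3 kcal/mol too high.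

One question remains on the board, the look of the saddle point. The bond orders are of Wiberg's kind, in the IAO basis and the charges are IAO charges, at B3LYP-D3(BJ)/def2-SVP. The two new bonds show a C2-C5 bond order of 0.31 at the transition state and a C9-C6 bond order of 0.45. Within the ring of partner A we find a C4-C3 bond order of 1.53, a C2-C4 bond order of 1.30 and a C3-C9 bond order of 1.29. Partner B has a C5-C6 bond order of 1.42. Taking the new bonds one at a time, C2-C5 has made 33% of its change in bond order, and C9-C6 has made 46% of its change in bond order. The two forming bonds have made 40% of their change in bond order on average. Their balance appears as a synchronicity of 0.83 at the transition state. The path has a single stage. The blind forecast that the transition state would be central does not hold: this is an early transition state.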